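`[Cl:3][C:4][Cl:7].Fc1cccc([C:8]#[C:9]C(F)(F)F)c1`

Start with what the drawing shows and nothing else. C8 bears a fluorophenyl ring, C9 bears a trifluoromethyl group, and these two carbons share a triple bond. Neither of them bears a hydrogen. C4 bears two chlorine atoms, Cl3 and Cl7, and no other substituent. The step as drawn is `[Cl:3][C:4][Cl:7].Fc1cccc([C:8]#[C:9]C(F)(F)F)c1>>Fc1cccc([C:8]2=[C:9](C(F)(F)F)[C@:4]2([Cl:3])[Cl:7])c1`. The step drawn here, read from left to right, is an addition of a singlet carbene to an alkyne (a cyclopropene forms). Which bonds must form? Two new bonds form, C4-C8 and C4-C9. Cl3 and Cl7 stay on C4 in the drawn product. That product holds a three-membered ring.

What could one foresee from this alone? The forecaster pictured one concerted event through a single transition state with no intermediate. It reasoned that an electrophilic carbene would leave cationic character on whichever alkyne carbon it reached second. It argued that the trifluoromethyl group would destabilise that charge on C9. The aryl ring on C8 should delocalise it instead. C4-C9 was therefore expected to change before C4-C8. The forecaster thought that an alkyne would be less nucleophilic than an alkene. It argued that both groups would pull electron density out of the triple bond. That should weaken the interaction with the carbene and keep the barrier from being negligible. The forecaster concluded that a step forming two strong carbon-carbon bonds from a high-energy carbene should have an early transition state.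

Each of those claims still needs testing against the calculation. Barriers are counted from the complex of the two partners; unless something else is named they are given in electronic energy, in the gas phase, at B3LYP-D3(BJ)/def2-SVP. By bond order is meant the Wiberg bond order in the IAO basis, by charge the IAO charge.

Where does the transition state lie? The transition state comes at 31% of the stretch of the path in which the bonds change. And how close have C4, C8 and C9 come at that point? 31% into the stretch of the path in which the bonds change, the electronic energy at B3LYP-D3(BJ)/def2-SVP in the gas phase stands at 5.7 kcal/mol above the complex of the two partners; C4-C8 is 2.20 Å long (bond order 0.26), C4-C9 is 2.64 Å long (0.21). On the position of the saddle point by bond order, the blind forecast that the transition state would be early holds: the two forming bonds have made 23% of their change in bond order at the transition state, on average: by that measure (under 40% early, over 60% late) it is early; where it lies on the way, in per cent of the stretch, is another measure.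

How high is that saddle point? The calculation gives a 9.3 kcal/mol barrier in electronic energy above the complex of the two partners at ωB97M-V/def2-TZVP//B3LYP-D3(BJ)/def2-SVP in the gas phase. Beside it stands a 5.7 kcal/mol barrier in electronic energy above the complex of the two partners at B3LYP-D3(BJ)/def2-SVP in the gas phase. The blind forecast of 9.0 kcal/mol for the barrier in electronic energy above the complex of the two partners at B3LYP-D3(BJ)/def2-SVP in the gas phase was 3.3 kcal/mol too high.

The blind forecast that C4-C9 would change before C4-C8 along the path has the numbers leaning against it: they put C4-C8 ahead, though not by enough on every measure for a firm call.

How many stages does the path have? The forecast that the path would run in one stage holds: the path has a single stage.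

What has become of C4-C8 and C4-C9 towards the close of the stretch? 97% into the stretch of the path in which the bonds change, the electronic energy at B3LYP-D3(BJ)/def2-SVP in the gas phase stands at 43.8 kcal/mol below the complex of the two partners; C4-C8 is 1.46 Å long (bond order 1.01), C4-C9 is 1.68 Å long (0.86). The point at 97% of that stretch is not the path's end: its energy stands 24.1 kcal/mol above the minimum at the product end of the path. The step as a whole has a reaction energy in electronic energy between the minima at the two ends of the path at B3LYP-D3(BJ)/def2-SVP in the gas phase that comes to -67.9 kcal/mol.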